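`[CH2:2]=[O+:1][O-:7].C1CC1[CH:4]=[CH2:5]`

What can I read off this drawing before any calculation starts?

Begin with the groups at the reacting atoms: C4 carries a cyclopropyl group and one hydrogen, while C5 and C2 are both methylene ends, in this reaction: `[CH2:2]=[O+:1][O-:7].C1CC1[CH:4]=[CH2:5]>>C1CC1[C@H:4]1[O:7][O:1][CH2:2][CH2:5]1`.

The step drawn here, read from left to right, is a 1,3-dipolar cycloaddition of a carbonyl oxide to an alkene.

On the left stands `[CH2:2]=[O+:1][O-:7]`: C2 is double-bonded to O1, O1 carries the formal positive charge, and O7, singly bonded to O1, carries the formal negative charge. Beside it stands `[CH2:5]=[CH:4]C1CC1`, whose double bond is C5-C4. On the right stands one molecule, `[CH2:2]1[CH2:5][C@@H:4](C2CC2)[O:7][O:1]1`, with a five-membered ring of three carbons and two oxygens. Two bonds are new on this side: C2-C5 forms between the two methylene ends, and O7-C4 forms between the negatively charged oxygen and the carbon bearing the cyclopropyl group. C2-O1 drops to a single bond, C5-C4 drops to a single bond, and both formal charges are gone. C4 is a stereocentre in the product as drawn.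

A reaction energy is the difference between the separate, relaxed molecules of the two sides; the energies are electronic, in the gas phase; one set of geometries, optimised at B3LYP-D3(BJ)/def2-SVP, serves both levels. At B3LYP-D3(BJ)/def2-SVP this step's reaction energy is -68.2 kcal/mol; at B3LYP-D3(BJ)/def2-TZVP it is -61.7 kcal/mol, a shift of +6.5 kcal/mol. In this class, with 241 steps counted, the shift has its median at +7.1 kcal/mol; +6.5 kcal/mol to +8.1 kcal/mol holds eight of ten; this step, one of those counted, lies at the lower end of that span. On a further step of the class, add 7.1 kcal/mol to the value at B3LYP-D3(BJ)/def2-SVP, and the result estimates its reaction energy at B3LYP-D3(BJ)/def2-TZVP, allowing 1.0 kcal/mol, that span's farthest reach from its median; the margin is on the shift between the two levels alone, not on how accurate either level is. For this step the rule yields -68.2 kcal/mol plus 7.1 kcal/mol, that is -61.1 kcal/mol; the calculation at B3LYP-D3(BJ)/def2-TZVP has -61.7 kcal/mol; the difference, 0.6 kcal/mol, is inside the margin. On the same geometries the more reliable ωB97M-V/def2-TZVP gives this step a reaction energy of -72.0 kcal/mol.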